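What is the barrier for `O=Cc1ccc(-[c:1]2[n:2][s:4][c:6](=O)[o:9]2)cc1` to split into `O=Cc1ccc(C#[N+][S-])cc1` and `O=C=O`, and from which starting point and at which level is that barrier counted?

The reactant holds a five-membered ring made of carbon, nitrogen, sulfur, carbon and oxygen. C1 is bonded to N2 and O9 and carries a benzene ring with a formyl group in the para position. C6 is bonded to S4 and O9 and carries an exocyclic carbonyl oxygen. C1-O9 and S4-C6 break, so the ring opens into two molecules. In the products, C1-N2 is drawn as a triple bond and C6-O9 as a double bond.

The forecaster pictured a thermal cycloreversion, the reverse of a dipolar cycloaddition. It expected one concerted event in which both ring bonds break. It judged the ring to be weakly bound. It reasoned that cleaving two bonds at once would still be costly. For the reaction energy, the forecaster reasoned that carbon dioxide would be a very stable product. It expected the high-energy dipole, with its poorly stabilised sulfur end, to offset most of that gain. It concluded that the step would be uphill in electronic energy.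

The answer needs a convention: barriers are counted from the reactant at its lowest located minimum; unless something else is named they are given in electronic energy, in the gas phase, at ωB97M-V/def2-TZVP//B3LYP-D3(BJ)/def2-SVP. On that footing the calculation finds a barrier of 42.5 kcal/mol in electronic energy above the reactant at its lowest located minimum at ωB97M-V/def2-TZVP//B3LYP-D3(BJ)/def2-SVP in the gas phase. The blind forecast of 32.0 kcal/mol for the barrier in electronic energy above the reactant at its lowest located minimum at ωB97M-V/def2-TZVP//B3LYP-D3(BJ)/def2-SVP in the gas phase was 10.5 kcal/mol too low.

The path has its own starting point, and from there the computed climb is a barrier of 42.5 kcal/mol in electronic energy above the minimum at the reactant end of the path at ωB97M-V/def2-TZVP//B3LYP-D3(BJ)/def2-SVP in the gas phase.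

Turning to the level of theory, keeping the structures of the saddle point and of the minima on both sides as B3LYP-D3(BJ)/def2-SVP gave them, the barrier in electronic energy above the reactant at its lowest located minimum in the gas phase is 34.4 kcal/mol at B3LYP-D3(BJ)/def2-SVP, 39.1 kcal/mol at ωB97X-D/6-311+G(d,p), 41.3 kcal/mol at ωB97X-D/def2-SVP and 42.5 kcal/mol at ωB97M-V/def2-TZVP. Two shifts compare these values with the level used for the geometries. Going from B3LYP-D3(BJ)/def2-SVP to ωB97X-D/6-311+G(d,p)//B3LYP-D3(BJ)/def2-SVP, in electronic energy in the gas phase, raises the barrier, counted from the reactant at its lowest located minimum, by 4.7 kcal/mol. Going from B3LYP-D3(BJ)/def2-SVP to ωB97X-D/def2-SVP//B3LYP-D3(BJ)/def2-SVP, in electronic energy in the gas phase, raises the barrier, counted from the reactant at its lowest located minimum, by 6.9 kcal/mol.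

The last quantity is the energy of the whole step, and for it the calculation has a reaction energy of 22.3 kcal/mol in electronic energy between the separate, relaxed molecules of the two sides at ωB97M-V/def2-TZVP//B3LYP-D3(BJ)/def2-SVP in the gas phase. The blind forecast of 8.0 kcal/mol for the reaction energy in electronic energy between the separate, relaxed molecules of the two sides at ωB97M-V/def2-TZVP//B3LYP-D3(BJ)/def2-SVP in the gas phase was 14.3 kcal/mol too low.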